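How far along its path does the saddle point of this step lie, and how does that compare with other steps of its kind?

Good question, and we can take it from the structures. Start at the reactant end of the path, before any bond has started to change, with the reaction as drawn: `CC(C)/[CH:9]=[S+:8]/[O-:5].C/[CH:1]=[CH:6]\c1ccoc1>>CC(C)[C@@H:9]1[S:8][O:5][C@@H:6](c2ccoc2)[C@H:1]1C`. As drawn, from left to right, this step is a 1,3-dipolar cycloaddition of a sulfine (a thiocarbonyl oxide) to an alkene.

Take the sulfine, `CC(C)/[CH:9]=[S+:8]/[O-:5]`. Its three reacting heavy atoms run in a chain: C9, S8, O5. C9 is joined to S8 by a double bond, and S8 is joined to O5 by a single bond. S8 carries a formal positive charge and O5 a formal negative charge. C9 bears one hydrogen and an isopropyl group. S8 and O5 bear no further groups.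

Now the alkene, `C/[CH:1]=[CH:6]\c1ccoc1`. Its double bond runs between C1 and C6. C1 bears one hydrogen and a methyl group. C6 bears one hydrogen and a furan ring, joined through a ring carbon that has no bond to the ring oxygen. The methyl group and the furan ring are drawn cis across the double bond. The furan is a five-membered ring of four carbons and one oxygen, and it stands unchanged in the product.

Next, put the product beside them: `CC(C)[C@@H:9]1[S:8][O:5][C@@H:6](c2ccoc2)[C@H:1]1C`. Walk around its new ring: C9, S8, O5, C6, C1 and back to C9. That makes a five-membered ring of three carbons, one sulfur and one oxygen. Two new bonds form in the same step. C9-C1 joins the carbon end of the sulfine to the alkene carbon bearing the methyl group, and O5-C6 joins the oxygen end to the alkene carbon bearing the furan ring. C9-S8 drops to a single bond, and C1-C6 drops to a single bond. S8-O5 is drawn as a single bond on both sides. The formal charges on S8 and O5 are gone in the product.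

The groups stay where they were: the isopropyl group on C9, the methyl group on C1 and the furan ring on C6. Each of these three ring carbons keeps one hydrogen, and each is drawn with a defined configuration. On the way there, at the saddle point, the reacting atoms form a ring of five atoms, and the shape is exo.

A bond's progress is the share made of its change in Wiberg bond order from end to end of the path; the energies, electronic, in the gas phase, at B3LYP-D3(BJ)/def2-SVP, count from the complex of the two partners. The step has a barrier of 17.4 kcal/mol and a reaction energy of -33.3 kcal/mol. The saddle point in numbers: C9-C1 2.10 Å (bond order 0.46) and O5-C6 2.32 Å (bond order 0.26). There the two forming bonds have come 37% of their way on the mean; in its class, 299 steps computed alike, the median is 37% and eight of ten lie between 33% and 39%: this step lies inside that span. These steps split at their median reaction energy, -30.6 kcal/mol: the more downhill half has its saddle points at a median of 36%, the other half at 38%: in this class the bonds have come less far at the saddle points of the more downhill steps; this step is of the more downhill half. Three classes, computed alike and ordered by their median reaction energies, each with that median and, behind it, the median of how far the bonds have come at its saddle points: 410 steps of the kind a 1,3-dipolar cycloaddition of a nitrile sulfide to an alkene: -33.6 kcal/mol, 27%; this step's own class, 299 steps: -30.6 kcal/mol, 37%; 90 steps of the kind a retro-Diels-Alder loss of an alkyne from a 7-oxanorbornadiene to a furan: +11.2 kcal/mol, 60%. On a next step of this step's class allow for 4 points to either side of the class's median: eight of ten or more of its steps lie within that; less far the more downhill that next step is. A basis as small as def2-SVP describes oxidised sulfur poorly. On the same geometries the more reliable ωB97M-V/def2-TZVP gives this step a barrier of 25.5 kcal/mol and a reaction energy of -29.1 kcal/mol. At ωB97M-V/def2-TZVP the median reaction energy for this step's class would be about -27 kcal/mol in place of -30.6 kcal/mol. At ωB97M-V/def2-TZVP the median reaction energy for the 1,3-dipolar cycloaddition of a nitrile sulfide to an alkene would be about -44 kcal/mol in place of -33.6 kcal/mol.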